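The formyl member: `C[C@@H:1]1[CH:7]=[C:6](C=O)[O:4]1>>C/[CH:1]=[CH:7]/[C:6](C=O)=[O:4]`. The (trimethylsilyl)methyl member: `C[Si](C)(C)C[C:6]1=[CH:7][C@H:1](C)[O:4]1>>C[Si](C)(C)C[C:6](/[CH:7]=[CH:1]/C)=[O:4]`. One class holds both reactions shown: taken from left to right as drawn, either one is a four-electron ring opening of a 2H-oxete.

Same in both reactions: each left-hand side is a four-membered ring of one oxygen and three carbons, with a methyl group on its one saturated carbon, and each right-hand side is an open chain. In labels, the ring atoms are O4, C1, C7 and C6, with the double bond between C6 and C7 and the methyl group on C1. The bond changes are also shared. O4-C1 breaks, and the ring is gone with it. C6-C7 drops to a single bond. C7-C1 rises to a double bond, and O4-C6 rises to a double bond, making C6 a carbonyl carbon on the right.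

The one group changed sits on C6, directly on an atom whose bonds change, on both sides of each reaction. In the formyl member, C6 carries a formyl group, which on the right-hand side puts two carbonyl groups side by side. In the (trimethylsilyl)methyl member, C6 carries a methylene carbon, and the silicon of the trimethylsilyl group is attached to that carbon.

The same structures, those optimised at B3LYP-D3(BJ)/def2-SVP, are used at both levels; gas phase and electronic energy are common to the four reaction energies; a reaction energy is, for both members, the difference between the reactant and the product, each at its lowest located minimum, left-hand side subtracted from right-hand side; a difference of 1.0 kcal/mol or less is too close to call; above that, the lower reaction energy is the more negative or less positive one. At M06-2X/def2-TZVP the formyl member shows a reaction energy of -23.4 kcal/mol, the (trimethylsilyl)methyl member one of -24.9 kcal/mol: the (trimethylsilyl)methyl member is lower in reaction energy by 1.5 kcal/mol. The formyl member has a reaction energy of -23.7 kcal/mol at ωB97M-V/def2-TZVP, the (trimethylsilyl)methyl member one of -24.9 kcal/mol, so that the (trimethylsilyl)methyl member lies 1.2 kcal/mol lower. The (trimethylsilyl)methyl member's reaction energy less the formyl member's equals the energy of an exchange on paper, in which the (trimethylsilyl)methyl member's reaction runs forwards and the formyl member's backwards. The step from M06-2X/def2-TZVP to ωB97M-V/def2-TZVP changes the reaction energy of the formyl member by -0.3 kcal/mol and that of the (trimethylsilyl)methyl member by 0.0 kcal/mol: the difference goes from -1.5 kcal/mol to -1.2 kcal/mol, a change of 0.3 kcal/mol. For 368 pairs from 264 reactions of the class, a reaction energy shifts by 0.3 kcal/mol in the median, a difference by 0.4 kcal/mol (sizes only); eight in ten differences change by 0.8 kcal/mol at most; for the 296 pairs that can be ranked at M06-2X/def2-TZVP, the ranking at ωB97M-V/def2-TZVP is the same in 280, reversed in none and too close to call in 16; this pair is part of that count. Looking ahead to the next pair of this class, the difference at ωB97M-V/def2-TZVP can be put equal to the one at M06-2X/def2-TZVP, a rule that is off by 0.8 kcal/mol or less eight times out of ten; the ranking is kept in 280 of 296 ranked pairs; for a single reaction energy the median shift, 0.3 kcal/mol, is not above the 0.4 kcal/mol by which a difference changes; what is measured is the change of level, not the error of either level. The rule, applied to this pair, misses by 0.3 kcal/mol, within the 0.8 kcal/mol allowed; and the (trimethylsilyl)methyl member keeps the lower reaction energy from M06-2X/def2-TZVP to ωB97M-V/def2-TZVP.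

How often such an estimate holds was counted on some computed cases of the class; for further cases it may hold less often.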